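`CO[C:1]1=[N:4][C@H:6](OC)[CH2:3]1>>CO[C:1](/[N:4]=[CH:6]/OC)=[CH2:3]`

`CO[C:1]1=[N:4][C@H:6](C2OCCO2)[CH2:3]1>>CO[C:1](/[N:4]=[CH:6]/C1OCCO1)=[CH2:3]`

Each of the two reactions drawn here, read from left to right, is a four-electron ring opening of a 1-azetine.

Between the two reactants one thing differs: the group on C6. In the methoxy member that group is a methoxy group. In the 1,3-dioxolan-2-yl member it is a five-membered ring with two oxygens, joined to C6 through the carbon that lies between those oxygens. Each reactant contains a four-membered ring of three carbons and one nitrogen. Around that ring, C1 carries a methoxy group in both members and is double-bonded to N4, N4 is joined to C6, C6 bears one hydrogen and the varied group, and the methylene carbon C3 links C6 back to C1. In both reactions C3-C6 breaks, and no bond forms between atoms that were unbonded. C1-N4 drops to a single bond, while C3-C1 and N4-C6 each rise to a double bond. The varied group thus stands directly on one of the two atoms of the breaking bond. Each product is an open chain running C3, C1, N4, C6, with a terminal methylene at C3 and the varied group still on C6 at the other end.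

Each structure is the one optimised in the gas phase, and the solvent model is laid on it by a single point; every barrier below is an electronic energy at B3LYP-D3(BJ)/def2-SVP; the two barriers have one kind of zero: the reactant at its lowest located minimum; gaps of 1.0 kcal/mol or less are left uncalled.

The barriers in the gas phase are 24.2 kcal/mol for the methoxy member and 38.1 kcal/mol for the 1,3-dioxolan-2-yl member: the two lie 13.9 kcal/mol apart, and the methoxy member has the lower barrier.

In a conductor-like polarizable continuum model of toluene one finds a barrier of 24.5 kcal/mol for the methoxy member and of 38.0 kcal/mol for the 1,3-dioxolan-2-yl member: the methoxy member has the lower one, by 13.5 kcal/mol.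

From the gas phase to the conductor-like model of toluene the methoxy member's barrier moves by +0.3 kcal/mol and the 1,3-dioxolan-2-yl member's by -0.1 kcal/mol; the 1,3-dioxolan-2-yl member's barrier less the methoxy member's makes a gap of +13.9 kcal/mol before the change and of +13.5 kcal/mol after, a move of 0.4 kcal/mol.

For the 399 pairs counted in this class, which 336 reactions make up, the same change of medium moves a barrier by 0.2 kcal/mol in the median and a pair's gap by 0.2 kcal/mol, sizes without sign; eight of ten gaps move by 0.5 kcal/mol or less; where the gap is called in the gas phase, in 266 pairs, the order holds in the conductor-like model of toluene in 256, turns in none and is too close to call in 10; this pair is one of those counted.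

Should a further pair of this class come up, the gap in the gas phase carries over to the conductor-like model of toluene as it is, within 0.5 kcal/mol in eight cases of ten; the barriers themselves move no further in this class: 0.2 kcal/mol in the median against 0.2 kcal/mol; what is counted is how the change of medium carries through a pair, not the error of the continuum model.

This pair's own move of the gap, 0.4 kcal/mol, lies within the 0.5 kcal/mol of eight in ten; the order of the two holds, with the methoxy member the lower in the gas phase as in the conductor-like model of toluene.

How often such an estimate holds was counted on some computed cases of the class; for further cases it may hold less often.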